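The forecaster's first thought on seeing `[CH2:9]=[CH:4]CO/N=C(\c1ccccc1)C(NCC1C[C@@H](ON=1)C(C)(C)C)=O.C1CCCC(C1)[C:8]#[N+:3][O-:2]>>C1C(=NO[C@H]1C(C)(C)C)CNC(=O)/C(c1ccccc1)=N/OC[C@@H:4]1[O:2][N:3]=[C:8](C2CCCCC2)[CH2:9]1` was that the two new bonds would not form at the same pace. The forecaster was given the structures, the changing bonds, the method and the questions, and no number. The reaction is a cycloaddition of a nitrile oxide to a terminal alkene.

In the substrate, C9 is the terminal alkene carbon and C4 is the carbon joined to it. In the cyclohexyl nitrile oxide, C8 bears the cyclohexyl ring and O2 is the oxygen on N3. The bonds that form are C9-C8 and C4-O2, and C4, C9, C8, N3 and O2 make up the new ring of the product.

Which bond should be further along at the saddle point? The forecaster reasoned that large orbital coefficients on C8 and C9 would favour carbon-carbon overlap. It argued that oxygen would overlap less well because its end should be more electronegative and its orbitals more contracted. The forecaster expected an early transition state in which C9-C8 would be the shorter of the two bonds and C4-O2 the longer.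

How high would the barrier be? The forecaster thought the cost would come from bending the linear dipole and from partly breaking the pi bonds. It expected early bond formation to offset that cost. It judged that some attraction between the two partners would be lost at the transition state, which should push the value upward. The forecaster concluded with one figure for the barrier.

Now the calculation. Behind the energies and geometries stands a neural network potential, OrbMol v2. The potential imitates ωB97M-V/def2-TZVPD. Geometries and energies both carry a correction from a small network trained on similar steps at the potential's target DFT level. The scale is gas-phase electronic energy, from the complex of the two partners.

What is the barrier? The step has an activation barrier of 18.5 kcal/mol. The blind guess of 16.0 kcal/mol for the barrier proved 2.5 kcal/mol too low. The barrier counts from one arrangement and conformer of the partners, and a lower one is not ruled out.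

And the reaction energy? The calculation adds a reaction energy of -43.0 kcal/mol between the minima at either end.

How far have the bonds of the reactants changed at the transition state? The charges and the Wiberg bond orders stem from GFN2-xTB. In the reactants C9-C4 is drawn double and C8-N3 triple, and in the product they are drawn single and double. The optimised saddle point has a C9-C4 bond order of 1.69 at the saddle point, a C8-N3 bond order of 2.11 and an N3-O2 bond order of 1.34.

What of the new carbon-carbon bond? The computation yields C9-C8 measuring 1.51 Å at the product end of the path. Next comes a C9-C8 bond order of 0.27 in the transition structure, beside a C9-C8 length of 2.14 Å in the transition structure. The guess of 2.21 Å for C9-C8 proved 0.07 Å too long.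

And the new carbon-oxygen bond? The computed structures give a C4-O2 length of 1.44 Å in the path's last minimum. Beyond that stand a C4-O2 bond order of 0.19 at the saddle and a C4-O2 distance of 2.32 Å at the saddle point. The forecast of 2.40 Å for C4-O2 turned out 0.08 Å too long. A hydrogen bond that is not drawn joins a hydrogen on nitrogen of the substrate to O2 at the start.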